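`CC(=O)[C:7]#[N+:5][O-:6].CC/[CH:4]=[CH:2]\C`

Two bonds have to be made here: C7-C2 forms and O6-C4 forms. Nothing is cut outright. C7-N5, drawn triple in `CC(=O)[C:7]#[N+:5][O-:6]`, ends as a double bond in the product, and C2-C4, the double bond of `CC/[CH:4]=[CH:2]\C`, drops to a single bond. The carbon end C7 carries an acetyl group; the alkene carries a methyl group on C2 and an ethyl group on C4, both on one side of the double bond. The product `CC[C@@H:4]1[O:6][N:5]=[C:7](C(C)=O)[C@@H:2]1C` is a ring of five members in which these two groups sit on neighbouring carbons.

At the saddle point the reacting atoms form a ring of five atoms: C7, N5, O6, C4 and C2. All structures, the saddle point and the minima on both sides, were optimised at B3LYP-D3(BJ)/def2-SVP; every other level is a single point on those structures.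

How high is the climb to that saddle point, and how much energy comes back when the ring has closed? A word on conventions: what follows is electronic energy at B3LYP-D3(BJ)/def2-SVP in the gas phase wherever nothing else is named, with each barrier counted from the separated molecules. At the level of the geometries the calculation finds a 4.7 kcal/mol barrier in electronic energy above the separated molecules at B3LYP-D3(BJ)/def2-SVP in the gas phase. For the whole step it returns a reaction energy of -49.3 kcal/mol in electronic energy between the separate, relaxed molecules of the two sides at B3LYP-D3(BJ)/def2-SVP in the gas phase.

What does a chemist read who meets this step quoted at another level? Take the parent level without its added term to begin with. There the result is a 12.2 kcal/mol barrier in electronic energy above the separated molecules at B3LYP/def2-SVP//B3LYP-D3(BJ)/def2-SVP in the gas phase, and going from B3LYP-D3(BJ)/def2-SVP to B3LYP/def2-SVP//B3LYP-D3(BJ)/def2-SVP, in electronic energy in the gas phase, raises the barrier, counted from the separated molecules, by 7.5 kcal/mol. The ring closure comes with a reaction energy of -42.1 kcal/mol in electronic energy between the separate, relaxed molecules of the two sides at B3LYP/def2-SVP//B3LYP-D3(BJ)/def2-SVP in the gas phase.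

Next, the other basis set of this kind. The step shows a 3.4 kcal/mol barrier in electronic energy above the separated molecules at B3LYP-D3(BJ)/6-31G(d)//B3LYP-D3(BJ)/def2-SVP in the gas phase. As for the shift, going from B3LYP-D3(BJ)/def2-SVP to B3LYP-D3(BJ)/6-31G(d)//B3LYP-D3(BJ)/def2-SVP, in electronic energy in the gas phase, lowers the barrier, counted from the separated molecules, by 1.3 kcal/mol. The companion figure is a reaction energy of -52.9 kcal/mol in electronic energy between the separate, relaxed molecules of the two sides at B3LYP-D3(BJ)/6-31G(d)//B3LYP-D3(BJ)/def2-SVP in the gas phase.

Two levels remain. One of them yields a 7.7 kcal/mol barrier in electronic energy above the separated molecules at PBE0-D3(BJ)/def2-TZVP//B3LYP-D3(BJ)/def2-SVP in the gas phase, and going from B3LYP-D3(BJ)/def2-SVP to PBE0-D3(BJ)/def2-TZVP//B3LYP-D3(BJ)/def2-SVP, in electronic energy in the gas phase, raises the barrier, counted from the separated molecules, by 2.9 kcal/mol. Beside it stands a reaction energy of -52.8 kcal/mol in electronic energy between the separate, relaxed molecules of the two sides at PBE0-D3(BJ)/def2-TZVP//B3LYP-D3(BJ)/def2-SVP in the gas phase.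

The remaining one has a 9.6 kcal/mol barrier in electronic energy above the separated molecules at ωB97M-V/def2-TZVP//B3LYP-D3(BJ)/def2-SVP in the gas phase. Against the level of the geometries, going from B3LYP-D3(BJ)/def2-SVP to ωB97M-V/def2-TZVP//B3LYP-D3(BJ)/def2-SVP, in electronic energy in the gas phase, raises the barrier, counted from the separated molecules, by 4.8 kcal/mol. For the closed ring it has a reaction energy of -56.4 kcal/mol in electronic energy between the separate, relaxed molecules of the two sides at ωB97M-V/def2-TZVP//B3LYP-D3(BJ)/def2-SVP in the gas phase.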